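Reading `c1coc(/[CH:5]=[CH:6]/[CH:2]=[CH2:8])c1.CNC(=O)[CH:1]=[CH2:4]>>CNC(=O)[C@H:1]1[C@H:5](c2ccco2)[CH:6]=[CH:2][CH2:8][CH2:4]1`, I look for what has to be made: C8-C4 and C5-C1, two new carbon-carbon bonds. Nothing is broken outright. C8-C2, C6-C5 and C4-C1 each drop to a single bond, and C2-C6 rises to a double bond. As drawn, from left to right, this step is a Diels-Alder reaction. Partner A is `[CH2:8]=[CH:2]/[CH:6]=[CH:5]/c1ccco1`, which bears C2, C5, C6 and C8, and partner B is `[CH2:4]=[CH:1]C(=O)NC`, which bears C1 and C4.

Now the groups. C8 and C4 are bare methylene ends. C5 carries the furan ring, which is drawn unchanged on both sides. C1 carries the methylcarbamoyl group, with its carbonyl carbon attached directly. The bond C8-C4 joins the two plain ends, and C5-C1 joins the two carbons that bear groups. Those two carbons end up as neighbours in a six-membered carbocycle, each a stereocentre as drawn, with C2-C6 as the one double bond of that ring.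

That leaves a few things to ask. Do the two new bonds grow at the same pace, or does one run ahead? Is there a stopping point on the way? Which partner hands over electrons? What does it cost to bend each one into shape, and how high is the climb?

In the calculation, along the path the bonds change in one stage. As for the sequence, along the path C8-C4 changes before C5-C1. The optimised saddle point has C8-C4 at 2.03 Å and C5-C1 at 2.56 Å at the transition state. Its shape is exo, and the reacting atoms form a ring of six. For scale, the finished ring has C8-C4 measuring 1.53 Å at the product end of the path and C5-C1 measuring 1.55 Å.

The charges are IAO charges and the bond orders are of Wiberg's kind, in the IAO basis, at B3LYP-D3(BJ)/def2-SVP. On that count, how far has each new bond come? C8-C4 stands at 47% of its change in bond order at the transition state, while C5-C1 stands at 23% of its change in bond order. The two forming bonds have made 35% of their change in bond order on average, and the saddle point is early. The chain of partner A carries C2-C6 with a bond order of 1.40 at the transition state and C8-C2 with a bond order of 1.41.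

Which way do the electrons go? Partner A has given up 0.08 e of charge at the transition state, and partner B has taken up 0.08 e of charge at the transition state.

Now the energies. Unless something else is named, barriers are counted from the separated molecules and given in free energy (harmonic, 1 atm), in the gas phase, at ωB97M-V/def2-TZVP//B3LYP-D3(BJ)/def2-SVP. What does the bending cost each partner? The electronic distortion energy of partner A at B3LYP-D3(BJ)/def2-SVP in the gas phase, 17.1 kcal/mol, is larger than that of partner B, 10.2 kcal/mol. Once bent, the two partners meet with an electronic interaction energy of -20.0 kcal/mol between the two distorted partners at the transition state at B3LYP-D3(BJ)/def2-SVP in the gas phase.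

How high is the climb for the whole step? The calculation puts it at a barrier of 30.3 kcal/mol at ωB97M-V/def2-TZVP//B3LYP-D3(BJ)/def2-SVP in the gas phase, in free energy (harmonic, 1 atm), above the separated molecules. Where does the step end? The finished ring comes out with a -25.0 kcal/mol reaction energy at ωB97M-V/def2-TZVP//B3LYP-D3(BJ)/def2-SVP in the gas phase, in free energy (harmonic, 1 atm), between the separate, relaxed molecules of the two sides.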